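A: Start with what the forecaster had in hand: the structures, the bonds that change, the level and the medium, and no number of the calculation. The reaction as drawn is `N[CH:1](/[CH:8]=[CH:4]\[NH2:7])[CH2:9]O>>[H]/[N:7]=[CH:4]/[CH:8]=[CH:1]\N.O[CH3:9]`.

B: Read it for me from the structures.

A: C1 carries an amino group and the hydroxymethyl carbon C9, and it is joined through C8 to C4, which bears N7 with its hydrogen H7. C8 and C4 are double bonded. In the products the former H7 sits on C9, which leaves as methanol, and the other fragment is a chain with N7 double bonded to C4 and C8 double bonded to C1.

B: So which bonds must change?

A: C9-H7 forms, while N7-H7 and C9-C1 break. C4-N7 rises to a double bond, C4-C8 drops to a single bond and C8-C1 rises to a double bond.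

B: What did the forecaster make of that?

A: The forecaster reasoned that this would be a concerted retro-ene fragmentation, but mistook the class: H7 goes to a saturated carbon and not to a pi bond, so the step is a conjugate elimination of methanol. It pictured H7 travelling to C9 through a cyclic array of six atoms.

B: What barrier did it argue for?

A: The forecaster argued that such steps should be costly because a carbon-carbon single bond would be cleaved with only a hydrogen shift, a pi-bond shift and a new pi bond in compensation. It thought that three features should lower the cost here. The hydrogen would leave nitrogen instead of carbon. The nitrogen should act as a strong donor and weaken its bond to H7. The product should gain from a conjugated push-pull chain. The forecaster concluded that the barrier would sit beneath those of simple retro-ene reactions.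

B: And the geometry?

A: The forecaster expected the C9-C1 bond to be clearly stretched beyond its normal length. It expected the migrating hydrogen to sit nearer N7 than C9 but clearly displaced from N7.

B: Where on the path would that put the saddle point?

A: The forecaster reasoned that product conjugation should lend the carbon-carbon cleavage some late character. It thought the hydrogen should be only partway. It concluded that the transition state would sit centrally between reactant and product.

B: Now the calculation. How high is the step?

A: Barriers are counted from the minimum at the reactant end of the path; unless something else is named they are given in electronic energy, in the gas phase, at ωB97M-V/def2-TZVP//B3LYP-D3(BJ)/def2-SVP. The calculation gives a 72.8 kcal/mol barrier in electronic energy above the minimum at the reactant end of the path at ωB97M-V/def2-TZVP//B3LYP-D3(BJ)/def2-SVP in the gas phase. The blind forecast of 38.0 kcal/mol for the barrier in electronic energy above the minimum at the reactant end of the path at ωB97M-V/def2-TZVP//B3LYP-D3(BJ)/def2-SVP in the gas phase was 34.8 kcal/mol too low.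

B: And between the two ends of the path?

A: The step carries a reaction energy of 8.8 kcal/mol in electronic energy between the minima at the two ends of the path at ωB97M-V/def2-TZVP//B3LYP-D3(BJ)/def2-SVP in the gas phase.

B: Take the hydrogen on N7 next.

A: Along the path the computed structures have N7-H7 at 1.02 Å at the reactant end of the path and then N7-H7 at 1.15 Å at the transition state. The forecast of 1.30 Å for N7-H7 was 0.15 Å too long.

B: And the bond that is cleaved?

A: It appears as C9-C1 at 1.55 Å at the reactant end of the path and then C9-C1 at 2.65 Å at the transition state. The forecast of 2.15 Å for C9-C1 was 0.50 Å too short.

B: Where does H7 stand with respect to C9?

A: The new bond appears as C9-H7 at 1.63 Å and C9-H7 at 1.11 Å at the product end of the path.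

B: What do the bond orders say?

A: Here, by bond order is meant the Wiberg bond order in the IAO basis, by charge the IAO charge, at B3LYP-D3(BJ)/def2-SVP. The three bonds that form or break show a C9-H7 bond order of 0.26 at the transition state, an N7-H7 bond order of 0.65 and a C9-C1 bond order of 0.30. The chain from N7 to C1 shows a C4-N7 bond order of 1.33, a C4-C8 bond order of 1.47 and a C8-C1 bond order of 1.37. The saddle point has a synchronicity of 0.63 at the transition state.

B: And the charges on the two atoms that meet?

A: The carbon end shows a charge of -0.04 e on C9 at the reactant end of the path and a charge of -0.22 e on C9 at the transition state. The hydrogen shows a charge of 0.27 e on H7 at the reactant end of the path and a charge of 0.21 e on H7 at the transition state.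

B: How does the path run?

A: The path has a single stage. Along the path C9-C1 changes before C9-H7, and along the path C9-C1 changes before N7-H7. Along the path C9-H7 and N7-H7 change together.

B: How far has each bond come at the saddle point?

A: C9-C1 has made 69% of its change in bond order at the transition state. C9-H7 has made 27% of its change in bond order, and N7-H7 has made 23% of its change in bond order. The three forming and breaking bonds have made 40% of their change in bond order on average.

B: And the place of the saddle point on the path?

A: The blind forecast that the transition state would be central does not hold: the saddle point is early.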